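`CC(=O)[C:9]1=[CH:1][C:8](=O)[C@@H:5]1C`

Notes to self, starting from the drawing. The ring has four carbons: C9, C1, C8 and C5. C9 carries an acetyl group and is double-bonded to C1. C1 carries one hydrogen and stands between C9 and C8. C8 is the ring carbonyl carbon, with its oxygen doubly bonded. C5 carries a methyl group and one hydrogen, is a stereocentre as drawn, and is joined to both C8 and C9. So the acetyl group stands on C9, next to C1 and C5, and the methyl group stands on C5, next to C8 and C9.

The step as drawn: `CC(=O)[C:9]1=[CH:1][C:8](=O)[C@@H:5]1C>>CC(=O)/[C:9]([CH:1]=[C:8]=O)=[CH:5]/C`.

As drawn, from left to right, this step is an electrocyclic ring opening of a cyclobutenone to a vinylketene.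

Reading left against right: C8-C5 breaks, and the ring is gone. C1-C9 drops to a single bond. C9-C5 rises to a double bond, with the acetyl group on C9 and the methyl group on C5 at its two ends. C8-C1 rises to a double bond, so C8 on the right has two double bonds, one to C1 and one to its oxygen. Counting along the right side: the chain runs from the oxygen on C8 through C8, C1 and C9 to C5. C5 still holds its methyl group and its hydrogen, and C9 still holds the acetyl group.

Now along the path, with two conventions noted down for later. The bond orders are of Wiberg's kind, in the IAO basis. The setting, unless another is named: electronic energy, B3LYP-D3(BJ)/def2-SVP, the gas phase, with a barrier measured from the minimum at the reactant end of the path.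

The bond to watch is C8-C5. 6% into the stretch of the path in which the bonds change, the electronic energy at B3LYP-D3(BJ)/def2-SVP in the gas phase stands at 12.0 kcal/mol above the minimum at the reactant end of the path; C8-C5 is 1.69 Å long (bond order 0.84).

Where does the transition state lie? The transition state lies at 50% of the stretch of the path in which the bonds change. How much of its bond-order change has C8-C5 made at the transition state? At the transition state the breaking bond stands at 56% of its change in bond order; under 40% counts as early and over 60% as late, so it is central; the per cent of the stretch measures something else, the place on the way. Along the path the bonds change in one stage.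

Back to the atoms C8 and C5. 50% into the stretch of the path in which the bonds change, the electronic energy at B3LYP-D3(BJ)/def2-SVP in the gas phase stands at 28.7 kcal/mol above the minimum at the reactant end of the path; C8-C5 is 2.08 Å long (bond order 0.43). At 50% of that stretch the path is not yet at its end: the energy there lies 33.5 kcal/mol above the minimum at the product end of the path. The step comes out with a reaction energy of -4.8 kcal/mol between the minima at the two ends of the path, in electronic energy at B3LYP-D3(BJ)/def2-SVP in the gas phase.

How high is the barrier of this step? The calculation puts it at a barrier of 28.7 kcal/mol above the minimum at the reactant end of the path, in electronic energy at B3LYP-D3(BJ)/def2-SVP in the gas phase. Beside it stands a barrier of 31.9 kcal/mol above the minimum at the reactant end of the path, in electronic energy at ωB97M-V/def2-TZVP//B3LYP-D3(BJ)/def2-SVP in the gas phase.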